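Bonds to make in `COC/[CH:9]=[CH:4]/[CH:2]=[CH2:7].C1COC([CH:1]=[O:5])O1>>COC[C@H:9]1[CH:4]=[CH:2][CH2:7][C@@H:1](C2OCCO2)[O:5]1`: C7-C1 and C9-O5. No bond breaks outright in the drawing. C1-O5 drops to a single bond, C7-C2 drops to a single bond, C4-C9 drops to a single bond, and C2-C4 rises to a double bond. The step drawn here, read from left to right, is a hetero-Diels-Alder reaction of a diene with a heterodienophile.

Reading the partners: the diene chain runs C9, C4, C2, C7, with the methoxymethyl group on C9 and a methylene end at C7. The aldehyde carbon C1 carries the five-membered dioxolane ring, and O5 is the aldehyde oxygen. The product as drawn has a new six-membered ring of C9, C4, C2, C7, C1 and O5.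

The saddle point and the minima on both sides were optimised at B3LYP-D3(BJ)/def2-SVP, and every other level below is a single point on those geometries. At the saddle point the reacting atoms form a ring of six atoms, and the shape is endo.

Questions for later me: how high is the barrier at the geometry's own level, how far does that number differ at each other level, and what reaction energy comes with each?

Convention for these notes: what follows is electronic energy at B3LYP-D3(BJ)/def2-SVP in the gas phase, with each barrier counted from the separated molecules, wherever nothing else is named. The calculation has a barrier of 8.8 kcal/mol at B3LYP-D3(BJ)/def2-SVP in the gas phase, in electronic energy, above the separated molecules. Beside it stands a reaction energy of -34.4 kcal/mol at B3LYP-D3(BJ)/def2-SVP in the gas phase, in electronic energy, between the separate, relaxed molecules of the two sides.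

Same basis set next, with the dispersion term taken out. That single point yields a barrier of 19.7 kcal/mol at B3LYP/def2-SVP//B3LYP-D3(BJ)/def2-SVP in the gas phase, in electronic energy, above the separated molecules. For the step as a whole it yields a reaction energy of -25.1 kcal/mol at B3LYP/def2-SVP//B3LYP-D3(BJ)/def2-SVP in the gas phase, in electronic energy, between the separate, relaxed molecules of the two sides. At B3LYP-D3(BJ)/def2-SVP, in electronic energy, the D3(BJ) dispersion term lowers the barrier, counted from the separated molecules, by 10.9 kcal/mol.

Now the three single points with another basis set, one level after another.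

The hybrid with the dispersion term comes out at a barrier of 12.0 kcal/mol at PBE0-D3(BJ)/def2-TZVP//B3LYP-D3(BJ)/def2-SVP in the gas phase, in electronic energy, above the separated molecules. Its counterpart for the whole step is a reaction energy of -34.8 kcal/mol at PBE0-D3(BJ)/def2-TZVP//B3LYP-D3(BJ)/def2-SVP in the gas phase, in electronic energy, between the separate, relaxed molecules of the two sides. In electronic energy in the gas phase, the change from B3LYP-D3(BJ)/def2-SVP to PBE0-D3(BJ)/def2-TZVP//B3LYP-D3(BJ)/def2-SVP raises the barrier, counted from the separated molecules, by 3.2 kcal/mol.

The next single point brings a barrier of 17.1 kcal/mol at ωB97X-D/def2-TZVP//B3LYP-D3(BJ)/def2-SVP in the gas phase, in electronic energy, above the separated molecules. With it comes a reaction energy of -31.7 kcal/mol at ωB97X-D/def2-TZVP//B3LYP-D3(BJ)/def2-SVP in the gas phase, in electronic energy, between the separate, relaxed molecules of the two sides. In electronic energy in the gas phase, the change from B3LYP-D3(BJ)/def2-SVP to ωB97X-D/def2-TZVP//B3LYP-D3(BJ)/def2-SVP raises the barrier, counted from the separated molecules, by 8.3 kcal/mol.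

The remaining one brings a barrier of 15.6 kcal/mol at ωB97M-V/def2-TZVP//B3LYP-D3(BJ)/def2-SVP in the gas phase, in electronic energy, above the separated molecules. With it comes a reaction energy of -33.7 kcal/mol at ωB97M-V/def2-TZVP//B3LYP-D3(BJ)/def2-SVP in the gas phase, in electronic energy, between the separate, relaxed molecules of the two sides. In electronic energy in the gas phase, the change from B3LYP-D3(BJ)/def2-SVP to ωB97M-V/def2-TZVP//B3LYP-D3(BJ)/def2-SVP raises the barrier, counted from the separated molecules, by 6.8 kcal/mol.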